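What happens to the barrier of this step when the calculation changes, and what do I allow for on a next step like it?

Let us begin with the groups around the reacting atoms, as drawn: `CC(C)[C:1](C)=[N+:5]=[CH-:8].[CH4:7]>>CC(C)[CH:1](C)/[N:5]=[CH:8]\[CH3:7]`. In this step a carbon-carbon bond forms, a carbon-hydrogen bond forms, a carbon-hydrogen bond breaks and a carbon-nitrogen double bond becomes a single bond; the steps of its class, steps that start from two molecules, taken from a public data set and computed anew, all share this pattern of bonds between the same elements. The sorting looks at the changing bonds and at which of them share an atom, at nothing beyond in the molecules; the members hold up to 10 non-hydrogen atoms.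

The molecule on the left is a chain of three atoms, C1, N5 and C8, joined by two drawn double bonds. C1, at one end, bears a methyl group and an isopropyl group. N5, in the middle, carries a formal positive charge and has no further substituent. C8, at the other end, carries a formal negative charge and one hydrogen. The partner is methane: C7 is its carbon, and H7 is the one of its four hydrogens that takes part. The C7-H7 bond breaks. H7 goes to C1, where the new C1-H7 bond forms, and C7 goes to C8, where the new C7-C8 bond forms. C1-N5 drops to a single bond. The product is an imine with no formal charges: C1 now bears a hydrogen beside its two alkyl groups, and C8 now bears a methyl group beside its hydrogen.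

The geometries come from B3LYP-D3(BJ)/def2-SVP; the barriers, electronic energies in the gas phase, count from the separated molecules. At M06-2X/def2-TZVP this step's barrier is 46.5 kcal/mol, at ωB97M-V/def2-TZVP 45.0 kcal/mol: a move by -1.5 kcal/mol. Over 78 steps of the class, computed alike, that change has a median of -1.2 kcal/mol; its middle eight tenths run from -1.8 kcal/mol to -0.5 kcal/mol: this step lies inside that span. What carries over to a next step computed alike is the barrier at M06-2X/def2-TZVP plus the class's median, with an allowance of 0.7 kcal/mol, as an estimate of the barrier at ωB97M-V/def2-TZVP: it held in eight of ten or more of these steps. For this step the sum of 46.5 kcal/mol and the median is 45.3 kcal/mol; the barrier at ωB97M-V/def2-TZVP is 45.0 kcal/mol, 0.3 kcal/mol away, within the allowance; without the median the distance is 1.5 kcal/mol. This step is itself among the 78 steps counted.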